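You asked: how high is the barrier of this step, given that one saddle point can be quoted as several different numbers?

Begin with what the drawing shows: `C/[CH:1]=[CH:4]/[CH:7]=[CH:6]/C.C[C:2]#[C:3]C=O>>C[C@H:1]1[CH:4]=[CH:7][C@@H:6](C)[C:3](C=O)=[C:2]1C`. C1 and C6 sit at the two ends of the diene chain, and each carries a methyl group. C4 and C7 are the inner carbons of that chain and carry only hydrogen. On the alkyne, C2 carries a methyl group and C3 carries the aldehyde group. As drawn, C1-C2 and C6-C3 form, and a ring of six atoms closes. C4-C7 rises to a double bond, while C1-C4 and C7-C6 each drop to a single bond. C2-C3 is drawn triple on the left and double on the right.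

The step drawn here, read from left to right, is a Diels-Alder reaction with an alkyne as the dienophile.

Turning an acyl group about its bond to the alkyne carbon can give more than one saddle point, and only one of them is given here, so its barrier is not shown to be the lowest; a check of eight reactions of amide, aldehyde, trifluoromethyl ketone and diester alkynes (b3lyp-d3bj with def2-svp, up to five starts each) found two to four, the two lowest about the same in height on six, close on two.

Now, what might one have foreseen from the structures alone? The forecaster reasoned that the methyl groups on C1 and C6 would make the diene a better donor. It reasoned that the aldehyde group would pull electron density out of the triple bond and lower the barrier. The methyl group on C2 was thought to push the other way. The forecaster thought the alkyne would be a little sluggish because the linear triple bond would have to bend. The forecaster expected the reaction to release energy because two pi bonds would be traded for two new sigma bonds.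

Now we need a convention: energies are given in electronic energy at ωB97M-V/def2-TZVP//B3LYP-D3(BJ)/def2-SVP in the gas phase and a barrier is counted from the separated molecules, unless something else is named. On that footing, the calculation gives a barrier of 22.3 kcal/mol at ωB97M-V/def2-TZVP//B3LYP-D3(BJ)/def2-SVP in the gas phase, in electronic energy, above the separated molecules. The blind forecast of 22.0 kcal/mol for the barrier in electronic energy above the separated molecules at ωB97M-V/def2-TZVP//B3LYP-D3(BJ)/def2-SVP in the gas phase proved 0.3 kcal/mol too low, which counts as a hit.

Let us keep this saddle point and change the way of counting, one thing at a time. Zero-point energy comes next, with a barrier of 24.2 kcal/mol at ωB97M-V/def2-TZVP//B3LYP-D3(BJ)/def2-SVP in the gas phase, in electronic energy with zero-point energy, above the separated molecules. Enthalpy brings a barrier of 23.1 kcal/mol at ωB97M-V/def2-TZVP//B3LYP-D3(BJ)/def2-SVP in the gas phase, in enthalpy, above the separated molecules.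

The free energy of activation is the free-energy difference between the saddle point and the separated molecules, the quantity that enters a rate.

With every mode treated as harmonic, the step has a barrier of 38.0 kcal/mol at ωB97M-V/def2-TZVP//B3LYP-D3(BJ)/def2-SVP in the gas phase, in free energy (harmonic, 1 atm), above the separated molecules. Treating the low modes after Grimme gives a barrier of 37.9 kcal/mol at ωB97M-V/def2-TZVP//B3LYP-D3(BJ)/def2-SVP in the gas phase, in free energy (low modes after Grimme, 1 atm), above the separated molecules. The other standard state comes next, with a barrier of 36.1 kcal/mol at ωB97M-V/def2-TZVP//B3LYP-D3(BJ)/def2-SVP in the gas phase, in free energy (harmonic, 1 M), above the separated molecules. Its partner with the Grimme treatment is a barrier of 36.0 kcal/mol at ωB97M-V/def2-TZVP//B3LYP-D3(BJ)/def2-SVP in the gas phase, in free energy (low modes after Grimme, 1 M), above the separated molecules. Seen as a shift, going from electronic energy to free energy (harmonic, 1 atm) at B3LYP-D3(BJ)/def2-SVP in the gas phase raises the barrier, counted from the separated molecules, by 15.7 kcal/mol.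

Next, hold the geometries fixed and change the method. On the geometries optimised at B3LYP-D3(BJ)/def2-SVP, the saddle point's and those of the minima on both sides, the barrier in electronic energy above the separated molecules in the gas phase comes to 15.2 kcal/mol at B3LYP-D3(BJ)/def2-SVP, 21.8 kcal/mol at M06-2X/def2-TZVP, 20.1 kcal/mol at ωB97X-D/def2-SVP, 23.0 kcal/mol at ωB97X-D/def2-TZVP and 22.3 kcal/mol at ωB97M-V/def2-TZVP. Set against the geometry's own level, from B3LYP-D3(BJ)/def2-SVP to ωB97X-D/def2-SVP//B3LYP-D3(BJ)/def2-SVP the barrier, counted from the separated molecules, rises by 4.9 kcal/mol; both barriers are in electronic energy in the gas phase. With the wider basis of that functional, from B3LYP-D3(BJ)/def2-SVP to ωB97X-D/def2-TZVP//B3LYP-D3(BJ)/def2-SVP the barrier, counted from the separated molecules, rises by 7.8 kcal/mol; both barriers are in electronic energy in the gas phase. For the remaining functional, from B3LYP-D3(BJ)/def2-SVP to M06-2X/def2-TZVP//B3LYP-D3(BJ)/def2-SVP the barrier, counted from the separated molecules, rises by 6.6 kcal/mol; both barriers are in electronic energy in the gas phase.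

Solvent comes last. The barrier, counted from the separated molecules, moves by 0.2 kcal/mol on the way from the gas phase into a conductor-like polarizable continuum model of toluene, at B3LYP-D3(BJ)/def2-SVP, in electronic energy: the two values count as about the same. For the second model of that solvent, the barrier, counted from the separated molecules, rises by 1.5 kcal/mol on the way from the gas phase into the SMD (solvation model based on density) continuum model of toluene, at B3LYP-D3(BJ)/def2-SVP, in electronic energy. For the other solvent, the barrier, counted from the separated molecules, moves by 0.2 kcal/mol on the way from the gas phase into a conductor-like polarizable continuum model of acetonitrile, at B3LYP-D3(BJ)/def2-SVP, in electronic energy: the two values count as about the same. And for its second model, the barrier, counted from the separated molecules, rises by 1.1 kcal/mol on the way from the gas phase into the SMD (solvation model based on density) continuum model of acetonitrile, at B3LYP-D3(BJ)/def2-SVP, in electronic energy.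

Where, then, does the step lead? The path has a -59.4 kcal/mol reaction energy at ωB97M-V/def2-TZVP//B3LYP-D3(BJ)/def2-SVP in the gas phase, in electronic energy, between the minima at the two ends of the path. The geometry's own level has a -58.4 kcal/mol reaction energy at B3LYP-D3(BJ)/def2-SVP in the gas phase, in electronic energy, between the minima at the two ends of the path. The two sides show a -60.8 kcal/mol reaction energy at ωB97M-V/def2-TZVP//B3LYP-D3(BJ)/def2-SVP in the gas phase, in electronic energy, between the separate, relaxed molecules of the two sides. The blind forecast of -40.0 kcal/mol for the reaction energy in electronic energy between the separate, relaxed molecules of the two sides at ωB97M-V/def2-TZVP//B3LYP-D3(BJ)/def2-SVP in the gas phase proved 20.8 kcal/mol too high.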